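The bonds to make and break are all in one drawing, `[H]/N=[CH:1]/[C:4](=O)C[C:7](N)=[O:8]>>[H]/N=[CH:1]/[C:7]1(N)C[C:4](=O)[O:8]1`: C7-C1 and C4-O8 are to be made, C4-C1 is to be broken. Sorted by what happens to the bonds, this step stands with steps that start from one molecule, from two public data sets, recomputed alike, in which likewise a carbon-carbon bond forms, a carbon-oxygen bond forms, a carbon-carbon bond breaks and a carbon-oxygen double bond becomes a single bond. The sorting looks at the changing bonds and at which of them share an atom, at nothing beyond in the molecule; the members hold up to 10 non-hydrogen atoms.

The reactant is a single open chain. At one end stands an imine: a nitrogen carrying one hydrogen is double-bonded to C1, and C1 bears one hydrogen of its own. C1 is joined to C4, the carbon of a ketone, whose other neighbour is a methylene group. That methylene links C4 to C7, the carbon of a primary amide, which bears the amino group and the double-bonded O8. In this step C1 goes over from C4 to C7, O8 takes up a new bond to C4, and C7-O8 drops to a single bond. At the saddle point the reacting atoms C1, C4, C7 and O8 form a ring of four atoms. The product holds a new four-membered lactone ring made of C7, the methylene carbon, C4 and O8. C7 now bears the amino group, the imine carbon C1, the ring oxygen O8 and the methylene, and C4 is the carbonyl carbon of the lactone.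

Gas phase, electronic energies, barriers from the minimum at the reactant end of the path; the geometries come from B3LYP-D3(BJ)/def2-SVP. This step's barrier reads 94.8 kcal/mol at B3LYP/def2-SVP and 94.7 kcal/mol at B3LYP-D3(BJ)/def2-SVP, a move by -0.1 kcal/mol. That move has a median of -0.1 kcal/mol in its class (119 steps computed alike) and runs from -1.0 kcal/mol to +0.4 kcal/mol in eight of ten: this step lies inside that span. The class's median move is small, -0.1 kcal/mol, so it is the allowance that counts; the barrier at B3LYP-D3(BJ)/def2-SVP of a next step computed alike is estimated by its barrier at B3LYP/def2-SVP with the class's median added, give or take 0.9 kcal/mol: the sum lay that near in eight of ten or more of the steps counted. This step itself: 94.8 kcal/mol at B3LYP/def2-SVP against 94.7 kcal/mol at B3LYP-D3(BJ)/def2-SVP, 0.1 kcal/mol apart; with the median added 94.7 kcal/mol, 0.0 kcal/mol apart: within the allowance. This step is itself among the 119 steps counted.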